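`FC(F)(F)O[C:2](/[CH:3]=[CH:5]/CCCC[CH:6]=[CH2:8])=[CH2:4]`

The trifluoromethoxy group of this substrate stands on C2. C2 carries the methylene end C4 through a double bond and is joined by a single bond to C3. C3 in turn is doubly bonded to C5, so C4, C2, C3 and C5 form a conjugated chain of four carbons. Apart from the tether, the trifluoromethoxy group is the only substituent on that chain. From C5 a tether of four methylene groups runs to C6, which is doubly bonded to the terminal carbon C8. The step as drawn is `FC(F)(F)O[C:2](/[CH:3]=[CH:5]/CCCC[CH:6]=[CH2:8])=[CH2:4]>>FC(F)(F)O[C:2]1=[CH:3][C@H:5]2CCCC[C@H:6]2[CH2:8][CH2:4]1`. The step drawn here, read from left to right, is an intramolecular Diels-Alder reaction.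

Comparing the two sides, C5-C6 and C4-C8 are the new bonds. C3-C2 rises to a double bond, while C5-C3, C2-C4 and C6-C8 each drop to a single bond. The oxygen of the trifluoromethoxy group stays on C2 in the product, where C2 and C3 share the one remaining double bond. The drawn product holds two six-membered rings that share one bond. That shared bond is C5-C6. The tether lies in one ring, and the other ring holds C2, C3, C4 and C8.

Following this step along its path takes two conventions. By bond order is meant the Wiberg bond order in the IAO basis, by charge the IAO charge. The level is B3LYP-D3(BJ)/def2-SVP in the gas phase and the energies are given in electronic energy, unless something else is named; a barrier is counted from the minimum at the reactant end of the path.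

The atoms to watch are C5 and C6 on the one hand, C4 and C8 on the other. 26% into the stretch of the path in which the bonds change, the electronic energy at B3LYP-D3(BJ)/def2-SVP in the gas phase stands at 11.0 kcal/mol above the minimum at the reactant end of the path; C5-C6 is 2.50 Å long (bond order 0.13), C4-C8 is 2.49 Å long (0.14).

Where along this stretch does the transition state lie? The transition state comes at 46% of the stretch of the path in which the bonds change. Judged by how far the bond changes have come, the transition state is early.

How high is that saddle point? The calculation gives a 14.7 kcal/mol barrier in electronic energy above the minimum at the reactant end of the path at B3LYP-D3(BJ)/def2-SVP in the gas phase. Beside it stands a 19.9 kcal/mol barrier in electronic energy above the minimum at the reactant end of the path at ωB97M-V/def2-TZVP//B3LYP-D3(BJ)/def2-SVP in the gas phase.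

Do the two new bonds change together, or one after the other? C4-C8 and C5-C6 are about equally far along at the transition state. Over the stretch as a whole, C5-C6 is half changed at 57% of the stretch of the path in which the bonds change, and C4-C8 is half changed at 54% of that stretch. Along the path the bonds change in one stage.

And where do C5 and C6, C4 and C8 stand further on? 74% into the stretch of the path in which the bonds change, the electronic energy at B3LYP-D3(BJ)/def2-SVP in the gas phase stands at 0.8 kcal/mol below the minimum at the reactant end of the path; C5-C6 is 2.01 Å long (bond order 0.73), C4-C8 is 1.93 Å long (0.80). At 74% of that stretch the path is not yet at its end: the energy there lies 40.1 kcal/mol above the minimum at the product end of the path. The step comes out with a reaction energy of -40.9 kcal/mol in electronic energy between the minima at the two ends of the path at B3LYP-D3(BJ)/def2-SVP in the gas phase.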